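The forecaster saw the structures, the bonds that change, the level and the medium, and saw no number of the calculation. The step as drawn is `CO[C:2]1=[CH:7][C@@H:1]2[C:5](=O)[O:10][C@H:4]1[C:8](OC)=[C:11]2C>>CO[c:2]1[cH:7][cH:1][c:11](C)[c:8](OC)[cH:4]1.O=[C:5]=[O:10]`. The step drawn here, read from left to right, is a retro-Diels-Alder loss of carbon dioxide from the bicyclic adduct of a 2-pyrone and an alkyne. The reactant contains a six-membered carbon ring built from C1, C7, C2, C4, C8 and C11, with C7-C2 and C11-C8 drawn as double bonds. A methoxy group stands on C2, a second methoxy group stands on C8, and a methyl group stands on C11. A two-atom bridge of C5 and O10 links C1 to C4, and C5 carries a carbonyl oxygen. C1-C5 and C4-O10 break in this step. The bridge leaves as carbon dioxide, and the ring that remains is a benzene ring carrying the same three groups.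

The forecaster reasoned that the cost of the step would lie entirely in stretching these two bonds. It reasoned that this cost would be recovered through the finished ring and the linear carbon dioxide fragment. The forecaster argued that the methoxy and methyl groups on the ring should make the step fairly easy. The forecaster concluded that the transition state should be early because the product should be strongly stabilized. The forecaster expected both bonds to be stretched without yet approaching separated fragments. The forecaster judged C1-C5 the weaker partner once the carbon dioxide fragment began to linearize, and it expected that bond to be stretched further. The forecaster reasoned that C4-O10 would lag somewhat because oxygen would keep its electrons more tightly.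

The calculation begins from C1-C5 at 1.54 Å at the reactant end of the path. Its saddle point, with a single imaginary frequency of 559i cm-1, has C1-C5 at 1.70 Å at the transition state. The forecast of 2.25 Å for C1-C5 came out 0.55 Å too long. On the oxygen side of the bridge, the path runs from C4-O10 at 1.46 Å at the reactant end of the path to C4-O10 at 1.94 Å at the transition state. As to that carbon-oxygen bond, the forecast of 2.05 Å for C4-O10 came out 0.11 Å too long, which counts as a hit.

Bond orders take up the question of progress, and the charges are IAO charges and the bond orders are of Wiberg's kind, in the IAO basis, at B3LYP-D3(BJ)/def2-SVP. The saddle point carries C1-C5 with a bond order of 0.70 at the transition state and C4-O10 with a bond order of 0.45. C1-C5 has covered 23% of the way to its product bond order, and C4-O10 has covered 50% of the way to its product bond order. On average the two breaking bonds stand at 37% of their change in bond order. The blind forecast that the transition state would be early holds: this is an early transition state. At the transition state, C1-C5 is less advanced than C4-O10. The blind forecast that C1-C5 would be stretched further and that C4-O10 would lag does not hold. Of the stretching of the two breaking bonds in the imaginary mode, C1-C5 makes up 37%. The path runs in one stage. Inside the departing bridge the saddle point has O10-C5 with a bond order of 1.37 at the transition state. The two ring bonds drawn double in the reactant appear with C7-C2 with a bond order of 1.63 and C11-C8 with a bond order of 1.55. The ring bonds at C1 show C1-C7 with a bond order of 1.07 and C1-C11 with a bond order of 1.07. Those at C4 show C2-C4 with a bond order of 1.11 and C4-C8 with a bond order of 1.17.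

Energies come next, and energies are given in electronic energy at PBE0-D3(BJ)/def2-SVP//B3LYP-D3(BJ)/def2-SVP in the gas phase, unless something else is named, and a barrier is counted from the minimum at the reactant end of the path. The two ends of the path are separated by a reaction energy in electronic energy between the minima at the two ends of the path at PBE0-D3(BJ)/def2-SVP//B3LYP-D3(BJ)/def2-SVP in the gas phase that comes to -46.0 kcal/mol. On the question of the medium, going from the gas phase to a conductor-like polarizable continuum model of acetonitrile at B3LYP-D3(BJ)/def2-SVP, in electronic energy, lowers the barrier, counted from the reactant at its lowest located minimum, by 1.7 kcal/mol. For the second continuum medium, going from the gas phase to a conductor-like polarizable continuum model of toluene at B3LYP-D3(BJ)/def2-SVP, in electronic energy, moves the barrier, counted from the reactant at its lowest located minimum, by 0.9 kcal/mol, which counts as about the same. Left open is the height of the barrier itself, and the barrier in electronic energy above the minimum at the reactant end of the path in the gas phase, always with the saddle point and the minima on both sides as optimised at B3LYP-D3(BJ)/def2-SVP, comes to 16.2 kcal/mol at B3LYP-D3(BJ)/def2-SVP, 15.7 kcal/mol at B3LYP/6-31G(d), 14.1 kcal/mol at B3LYP-D3(BJ)/def2-TZVP, 21.3 kcal/mol at M06-2X/6-311+G(d,p) and 19.9 kcal/mol at PBE0-D3(BJ)/def2-SVP. The blind forecast of 26.0 kcal/mol for the barrier in electronic energy above the minimum at the reactant end of the path at PBE0-D3(BJ)/def2-SVP//B3LYP-D3(BJ)/def2-SVP in the gas phase came out 6.1 kcal/mol too high.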